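`C[C:6]([CH:2]=[CH2:9])=[CH2:3].CC(=O)/[CH:5]=[CH:4]/Cl>>CC(=O)[C@H:5]1[CH2:9][CH:2]=[C:6](C)[CH2:3][C@@H:4]1Cl`

`Cl[C:6]([CH:2]=[CH2:9])=[CH2:3].CC(=O)/[CH:5]=[CH:4]/Cl>>CC(=O)[C@H:5]1[CH2:9][CH:2]=[C:6](Cl)[CH2:3][C@@H:4]1Cl`

As drawn, from left to right, either reaction is a Diels-Alder reaction.

Only change between the two: the methyl member has a methyl group on C6 of the diene, and the chloro member has a chlorine atom on that carbon. The methyl member's diene is isoprene, the chloro member's is chloroprene. Both are four-carbon chains running C9, C2, C6, C3, drawn with double bonds at C9-C2 and C6-C3 and a single bond at C2-C6. The other molecule is common to both reactions: an enone with an acetyl group on C5 and a chlorine atom on C4, drawn trans across the double bond C5-C4.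

Bond changes, same for both members: C9-C5 and C3-C4 form, and no bond breaks outright. C5-C4, C9-C2 and C6-C3 each drop to a single bond, and C2-C6 rises to a double bond. Note where the varied group sits: C6 is an inner carbon of the diene, it takes part in neither new bond, and it is bonded directly to C3, an atom that does gain one.

Products: six-membered rings of C5, C9, C2, C6, C3 and C4, with the one ring double bond at C2-C6. The acetyl group stays on C5, the chlorine atom on C4, and the varied group on C6.

At 1.0 kcal/mol or less a gap counts as too close to call; every barrier below is an electronic energy in the gas phase; one set of geometries, from B3LYP-D3(BJ)/def2-SVP, serves both levels; for either member a barrier is the height above the separated molecules.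

For the methyl member the barrier at B3LYP-D3(BJ)/def2-SVP is 9.8 kcal/mol, for the chloro member it is 11.4 kcal/mol, a gap of 1.6 kcal/mol with the methyl member as the lower.

At ωB97M-V/def2-TZVP, the methyl member has a barrier of 16.8 kcal/mol and the chloro member one of 18.0 kcal/mol, a gap of 1.2 kcal/mol with the methyl member as the lower.

Between B3LYP-D3(BJ)/def2-SVP and ωB97M-V/def2-TZVP the two barriers move by +7.0 kcal/mol (the methyl member) and +6.6 kcal/mol (the chloro member); with its sign, as the chloro member's barrier less the methyl member's, the gap reads +1.6 kcal/mol and then +1.2 kcal/mol: a move of 0.4 kcal/mol.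

With 3,504 pairs of 3,747 reactions of this class counted, 6.8 kcal/mol is the median size of a barrier's move and 0.4 kcal/mol that of a gap's; eight of ten gaps move by 0.8 kcal/mol or less; among the 2,050 pairs with a called gap at B3LYP-D3(BJ)/def2-SVP the order is the same at ωB97M-V/def2-TZVP for 1,708, the other way round for 3 and too close to call for 339; the count takes in this pair too.

Should a further pair of this class come up, the gap at ωB97M-V/def2-TZVP is usually found within 0.8 kcal/mol of the gap at B3LYP-D3(BJ)/def2-SVP; a single barrier is another matter: its median move, 6.8 kcal/mol, is at least twice the gap's, 0.4 kcal/mol; what is counted is what the change of level does to a pair's gap, not the error of either level.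

Worked on this pair: a move of 0.4 kcal/mol, within the allowance of 0.8 kcal/mol; the methyl member has the lower barrier at B3LYP-D3(BJ)/def2-SVP and at ωB97M-V/def2-TZVP alike: the order holds.

How often such an estimate holds was counted on some computed cases of the class; for further cases it may hold less often.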